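We start with the bonds at stake between `C[Si](C)(C)[N:2]=[N+:9]=[N-:5]` and `C/[CH:1]=[CH:8]\[N+](=O)[O-]`. Two new bonds have to form, each joining an end of the nitrogen chain, N2 or N5, to one of the alkene carbons, C1 or C8. Nothing is lost outright: N2-N9 drops to a single bond, C1-C8 drops to a single bond, and a ring of five atoms closes through N2, N9, N5, C1 and C8. The trimethylsilyl group stands on N2, and N5 is the bare terminal nitrogen. The nitro group stands on C8, the methyl group on C1. Each nitrogen end can take either carbon, and there we have the fork.

On one branch, the nitro-bearing carbon at substituted nitrogen path, N2-C8 and N5-C1 form: `C[Si](C)(C)[N:2]=[N+:9]=[N-:5].C/[CH:1]=[CH:8]\[N+](=O)[O-]>>C[Si](C)(C)[N:2]1[N:9]=[N:5][C@H:1](C)[C@@H:8]1[N+](=O)[O-]`. On the other branch, the nitro-bearing carbon at terminal nitrogen path, N2-C1 and N5-C8 form: `C[Si](C)(C)[N:2]=[N+:9]=[N-:5].C/[CH:1]=[CH:8]\[N+](=O)[O-]>>C[Si](C)(C)[N:2]1[N:9]=[N:5][C@H:8]([N+](=O)[O-])[C@@H:1]1C`.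

Let us put the open questions on the board. What are the lengths of the two new bonds at each saddle point? How high is each barrier? Where on its path does each saddle point stand, and what charges do the reacting atoms carry there? And how do the two products compare in energy?

One convention goes up in the corner of the board: the charges are IAO charges and the bond orders are of Wiberg's kind, in the IAO basis, at B3LYP-D3(BJ)/def2-SVP.

We follow the nitro-bearing carbon at substituted nitrogen path to its saddle point, where the reacting atoms form a ring of five atoms. In the optimised structure, N5-C1 at the transition state of the nitro-bearing carbon at substituted nitrogen path, 1.98 Å, is shorter than N2-C8, 2.08 Å. Now we go back to the fork and take the nitro-bearing carbon at terminal nitrogen path, again with a ring of five reacting atoms at its saddle point. Here the calculation finds that N5-C8 at the transition state of the nitro-bearing carbon at terminal nitrogen path, 2.15 Å, is longer than N2-C1, 2.01 Å.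

With both saddle points drawn, we turn to energies. Unless something else is named, an energy here is an electronic energy at ωB97M-V/def2-TZVP on geometries from B3LYP-D3(BJ)/def2-SVP in the gas phase and a barrier is counted from the separated molecules. How high does each path go? In the calculation, the barrier in electronic energy above the separated molecules at ωB97M-V/def2-TZVP//B3LYP-D3(BJ)/def2-SVP in the gas phase on the nitro-bearing carbon at terminal nitrogen path, 19.9 kcal/mol, and that on the nitro-bearing carbon at substituted nitrogen path, 20.1 kcal/mol, are about the same. Written as a gap, the barrier in electronic energy above the separated molecules at ωB97M-V/def2-TZVP//B3LYP-D3(BJ)/def2-SVP in the gas phase of the nitro-bearing carbon at substituted nitrogen path and that of the nitro-bearing carbon at terminal nitrogen path lie 0.2 kcal/mol apart, which counts as about the same. For the verdict we take one plain line: the nitro-bearing carbon at terminal nitrogen path and the nitro-bearing carbon at substituted nitrogen path lie too close to name a winner.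

What sets the two saddle points apart? On position along the path, the transition state of the nitro-bearing carbon at terminal nitrogen path is early, and the transition state of the nitro-bearing carbon at substituted nitrogen path is central.

Now the charges, atom by atom. At the substituted end of the chain, the charge on N2 at the transition state of the nitro-bearing carbon at terminal nitrogen path, -0.42 e, and that at the transition state of the nitro-bearing carbon at substituted nitrogen path, -0.40 e, are about the same. At the terminal end, the charge on N5 at the transition state of the nitro-bearing carbon at terminal nitrogen path, -0.16 e, is more positive than that at the transition state of the nitro-bearing carbon at substituted nitrogen path, -0.20 e. On the carbons, the terminal-nitrogen branch has C1 with a charge of -0.06 e at the transition state of the nitro-bearing carbon at terminal nitrogen path and C8 with a charge of -0.14 e. The substituted-nitrogen branch has C8 with a charge of -0.09 e at the transition state of the nitro-bearing carbon at substituted nitrogen path and C1 with a charge of -0.10 e.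

Next we look past each saddle point to the two products. The reaction energy in electronic energy between the separate, relaxed molecules of the two sides at ωB97M-V/def2-TZVP//B3LYP-D3(BJ)/def2-SVP in the gas phase on the nitro-bearing carbon at terminal nitrogen path, -24.0 kcal/mol, is higher than that on the nitro-bearing carbon at substituted nitrogen path, -30.2 kcal/mol.

We close the board with the same two saddle points at the level used for the geometries: the barrier in electronic energy above the separated molecules at B3LYP-D3(BJ)/def2-SVP in the gas phase on the nitro-bearing carbon at terminal nitrogen path, 14.6 kcal/mol, is higher than that on the nitro-bearing carbon at substituted nitrogen path, 13.0 kcal/mol.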